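On seeing `C/[CH:6]=[CH:5]/[CH:9]=[CH2:3].CN(C)C(=O)C[CH:4]=[O:8]>>CN(C)C(=O)C[C@H:4]1[CH2:3][CH:9]=[CH:5][C@H:6](C)[O:8]1` the forecaster thought of the aldehyde carbonyl as the two-atom unit and of the diene as the source of four carbons.

The step drawn here, read from left to right, is a hetero-Diels-Alder reaction of a diene with a heterodienophile. Partner A is `[CH2:3]=[CH:9]/[CH:5]=[CH:6]/C`, which bears C3, C5, C6 and C9, and partner B is `CN(C)C(=O)C[CH:4]=[O:8]`, which bears C4 and O8. Two bonds form, C3-C4 and C6-O8, and they close a ring of six atoms with one oxygen in it. C4-O8 drops to a single bond, C9-C5 rises to a double bond, and C3-C9 and C5-C6 drop to single bonds. C3 is the bare methylene end of the diene, C6 carries the methyl group, and the dimethylamide group stands one methylene away from C4.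

What should the two new bonds look like at the transition state? The forecaster reasoned that C3 would be the most nucleophilic carbon of the diene and that C4 would be the electrophilic site of the carbonyl. It expected C3-C4 to be relatively short for that reason. The forecaster judged that C6 would be less electrophilic and that the carbonyl oxygen would be a poor partner at the outset, so it expected the C6-O8 distance to stay the longer of the two.

How high should the barrier be? The forecaster reasoned that an unactivated aldehyde and the absence of any catalyst would make for a sluggish pairing. It argued that bringing two molecules together should add a cost in entropy on top of the electronic barrier.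

What kind of transition state should this be? The forecaster pictured one bond advanced and the other not, and it concluded that the transition state would be central.

The lengths come first. The optimised saddle point has C3-C4 measuring 2.02 Å at the transition state. The forecast of 2.05 Å for C3-C4 proved 0.03 Å too long, which counts as a hit. The saddle point's carbon-oxygen bond shows C6-O8 measuring 2.10 Å. The forecast of 2.35 Å for C6-O8 proved 0.25 Å too long. In the finished ring the calculation has C3-C4 measuring 1.54 Å at the product end of the path and C6-O8 measuring 1.43 Å.

Next comes the energy of the step. Energies are given in free energy (harmonic, 1 atm) at ωB97M-V/def2-TZVP//B3LYP-D3(BJ)/def2-SVP in the gas phase and a barrier is counted from the separated molecules, unless something else is named. The ring closure as a whole comes out with a reaction energy that comes to -9.9 kcal/mol between the separate, relaxed molecules of the two sides, in free energy (harmonic, 1 atm) at ωB97M-V/def2-TZVP//B3LYP-D3(BJ)/def2-SVP in the gas phase. Taken apart, the climb has a cost for each partner and a return between them. The 25.9 kcal/mol of electronic energy to distort partner A, the 17.7 kcal/mol of electronic energy to distort partner B and the electronic interaction energy of -29.5 kcal/mol between them add up to the barrier of 14.1 kcal/mol in electronic energy above the separated molecules at B3LYP-D3(BJ)/def2-SVP in the gas phase. The surrounding medium enters here. Going from the gas phase to the SMD (solvation model based on density) continuum model of toluene at B3LYP-D3(BJ)/def2-SVP, in electronic energy, raises the barrier, counted from the separated molecules, by 1.7 kcal/mol. Going from the gas phase to the SMD (solvation model based on density) continuum model of acetonitrile at B3LYP-D3(BJ)/def2-SVP, in electronic energy, raises the barrier, counted from the separated molecules, by 2.3 kcal/mol. Across the methods tried in the calculation, on the geometries optimised at B3LYP-D3(BJ)/def2-SVP, the saddle point's and those of the minima on both sides, the barrier in free energy (harmonic, 1 atm) above the separated molecules in the gas phase comes to 30.0 kcal/mol at B3LYP-D3(BJ)/def2-SVP, 32.4 kcal/mol at PBE0-D3(BJ)/def2-TZVP, 33.2 kcal/mol at ωB97X-D/def2-SVP, 38.0 kcal/mol at ωB97X-D/def2-TZVP and 36.1 kcal/mol at ωB97M-V/def2-TZVP. The blind forecast of 34.0 kcal/mol for the barrier in free energy (harmonic, 1 atm) above the separated molecules at ωB97M-V/def2-TZVP//B3LYP-D3(BJ)/def2-SVP in the gas phase proved 2.1 kcal/mol too low.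

Which way do electrons move on the way up? By bond order is meant the Wiberg bond order in the IAO basis, by charge the IAO charge, at B3LYP-D3(BJ)/def2-SVP. Partner A carries the HOMO of partner A at -6.2 eV at B3LYP-D3(BJ)/def2-SVP and the LUMO of partner A at -0.8 eV at B3LYP-D3(BJ)/def2-SVP. Partner B carries the HOMO of partner B at -6.6 eV at B3LYP-D3(BJ)/def2-SVP and the LUMO of partner B at -1.1 eV at B3LYP-D3(BJ)/def2-SVP. Among these frontier orbitals, the gap from the HOMO of partner B to the LUMO of partner A at B3LYP-D3(BJ)/def2-SVP, 5.8 eV, is larger than the gap from the HOMO of partner A to the LUMO of partner B at B3LYP-D3(BJ)/def2-SVP, 5.1 eV. On the count of charge, partner A has given up 0.25 e of charge at the transition state, and partner B has taken up 0.25 e of charge at the transition state. The oxygen O8 shows a charge of -0.40 e on O8 at the reactant end of the path and then a charge of -0.49 e on O8 at the transition state. The methyl-bearing C6 shows a charge of -0.10 e on C6 at the reactant end of the path and then a charge of 0.03 e on C6 at the transition state.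

How far have the bonds come at the saddle point? The calculation places a C3-C4 bond order of 0.49 beside a C6-O8 bond order of 0.31. The diene chain shows a C9-C5 bond order of 1.43, a C3-C9 bond order of 1.40 and a C5-C6 bond order of 1.44. The carbonyl bond shows a C4-O8 bond order of 1.42. As for progress, C3-C4 has made 50% of its change in bond order, and C6-O8 has made 33% of its change in bond order. On average the two forming bonds stand at 42% of their change in bond order. The blind forecast that the transition state would be central holds: this is a central transition state.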